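At the reactant end of the path stands `[H]/[N:2]=[CH:3]\[C:7](O)=[C:8](\C)O`, an open chain. N2 is doubly bonded to C3 and carries one hydrogen. C3 is singly bonded to C7, and C7 is doubly bonded to C8. C7 bears a hydroxyl group; C8 bears a hydroxyl group and a methyl group. N2 and C8 are the two ends of this chain of four atoms, and there is nothing drawn between them.

The product is `C[C@@:8]1(O)[NH:2][CH:3]=[C:7]1O`. Here N2 is bonded to C8, so a ring of four atoms has closed. Only one new bond is needed for that: C8-N2 forms. The other three bonds of the chain change places in the drawing. C3-N2 drops to a single bond, C7-C3 rises to a double bond, and C7-C8 drops to a single bond. No bond breaks and no hydrogen moves. The whole step is written `[H]/[N:2]=[CH:3]\[C:7](O)=[C:8](\C)O>>C[C@@:8]1(O)[NH:2][CH:3]=[C:7]1O`.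

Three things are open. How high does the energy go on the way from chain to ring? Where on that way does the transition state lie? And do the four bond changes come in one sweep or in separate parts?

Two conventions are needed for following the path. For the energies, unless something else is named, an energy here is an electronic energy at B3LYP-D3(BJ)/def2-SVP in the gas phase, and a barrier is counted from the minimum at the reactant end of the path. For the bonds, by bond order is meant the Wiberg bond order in the IAO basis, by charge the IAO charge.

The thing to watch is the distance between the two chain ends, N2 and C8, and what bond order has built up between them at the top of the climb. In the calculation, at 47% of the stretch of the path in which the bonds change the electronic energy at B3LYP-D3(BJ)/def2-SVP in the gas phase is 54.5 kcal/mol above the minimum at the reactant end of the path, with C8-N2 at 2.23 Å (bond order 0.50). The reacting atoms there form a ring of four atoms.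

Where does this top lie among the bond changes? By the computed bond orders, judged by how far the bond changes have come, the transition state is central.

How are the changes spread over the path? The calculation finds that along the path the bonds change in one stage.

The height of the climb can now be stated as a barrier. The path's own level gives a barrier in electronic energy above the minimum at the reactant end of the path at B3LYP-D3(BJ)/def2-SVP in the gas phase that comes to 54.5 kcal/mol. On the same geometries, a second level yields a barrier in electronic energy above the minimum at the reactant end of the path at ωB97M-V/def2-TZVP//B3LYP-D3(BJ)/def2-SVP in the gas phase that comes to 54.9 kcal/mol.

What remains is the far side of the top. The look goes again to N2 and C8, now close to the end of the stretch, and to the energy that the molecule has there. Near the product end, at 99% of the stretch of the path in which the bonds change the electronic energy at B3LYP-D3(BJ)/def2-SVP in the gas phase is 31.2 kcal/mol above the minimum at the reactant end of the path, with C8-N2 at 1.67 Å (bond order 0.88).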